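Start with the bonds, everyone: in `C1COC([C:6]#[N+:3][S-:2])O1.Fc1cccc([CH:9]=[O:1])c1>>Fc1cccc([C@H:9]2[C:6](C3OCCO3)=[N:3][S:2][O:1]2)c1` you have to make two new bonds, C6-C9 and S2-O1. What becomes of the bonds already there? C9-O1 drops to a single bond. C6-N3 is drawn triple on the left and double on the right. Now read the two partners. In the left-hand partner, N3 is bonded to both C6 and S2, and C6 also carries the ring with two oxygens. N3 bears the formal positive charge and S2 the formal negative one. In the other partner, C9 is the carbonyl carbon, with O1 doubly bonded to it and the fluorinated benzene ring attached. Now walk round the product: you pass O1, S2, N3, C6 and C9, and you arrive back at O1. That new ring has five members. Both formal charges are gone on the right, and no atom has left either partner.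

The step drawn here, read from left to right, is a 1,3-dipolar cycloaddition of a nitrile sulfide to a carbonyl group. This way round is one of two ways in which these two partners could add; calculation alone does not settle which way such partners take in an experiment.

What is open here? How high is the barrier of this step? From which zero do you count it? Does the number stay put when the method changes?

Before any energy you need a convention: what follows is electronic energy at ωB97M-V/def2-TZVP on geometries from B3LYP-D3(BJ)/def2-SVP in the gas phase, with each barrier counted from the separated molecules, wherever nothing else is named. How high is the saddle point, then? The calculation gives a barrier of 15.5 kcal/mol above the separated molecules, in electronic energy at ωB97M-V/def2-TZVP//B3LYP-D3(BJ)/def2-SVP in the gas phase.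

Is there a second way to count? Yes. The path begins at a complex of the two partners, a minimum of its own, and that gives you another starting point. Start there and the same saddle point has a barrier of 23.7 kcal/mol above the complex of the two partners, in electronic energy at ωB97M-V/def2-TZVP//B3LYP-D3(BJ)/def2-SVP in the gas phase. How far apart do the two zeros lie? Counted from the complex of the two partners the barrier in electronic energy at B3LYP-D3(BJ)/def2-SVP in the gas phase is 10.4 kcal/mol higher than counted from the separated molecules. Keep basis-set superposition in mind: with a double-zeta basis, partners that sit close use each other's basis functions, so the complex and the saddle point both come out a few kcal/mol too low relative to the separated molecules.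

Now turn from the zero to the method. Keeping the structures of the saddle point and of the minima on both sides as B3LYP-D3(BJ)/def2-SVP gave them, the barrier in electronic energy above the separated molecules in the gas phase is 11.3 kcal/mol at B3LYP-D3(BJ)/def2-SVP, 12.3 kcal/mol at B3LYP-D3(BJ)/6-31G(d), 15.0 kcal/mol at ωB97X-D/def2-SVP, 17.8 kcal/mol at ωB97X-D/def2-TZVP and 15.5 kcal/mol at ωB97M-V/def2-TZVP. What does each change come to? Take three of them one at a time. With B3LYP-D3(BJ)/def2-SVP as the reference, B3LYP-D3(BJ)/6-31G(d)//B3LYP-D3(BJ)/def2-SVP moves the barrier, counted from the separated molecules, by no more than 1.0 kcal/mol, in electronic energy in the gas phase: the two values count as about the same. Next, with B3LYP-D3(BJ)/def2-SVP as the reference, ωB97X-D/def2-SVP//B3LYP-D3(BJ)/def2-SVP gives a barrier, counted from the separated molecules, that is 3.7 kcal/mol higher, in electronic energy in the gas phase. Then, with B3LYP-D3(BJ)/def2-SVP as the reference, ωB97X-D/def2-TZVP//B3LYP-D3(BJ)/def2-SVP gives a barrier, counted from the separated molecules, that is 6.5 kcal/mol higher, in electronic energy in the gas phase.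

Where does the step lead, once the new ring is closed? You get two numbers for that. The step has a -5.5 kcal/mol reaction energy between the minima at the two ends of the path, in electronic energy at B3LYP-D3(BJ)/def2-SVP in the gas phase. The path shows a -19.1 kcal/mol reaction energy between the minima at the two ends of the path, in electronic energy at ωB97M-V/def2-TZVP//B3LYP-D3(BJ)/def2-SVP in the gas phase.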